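`CC(C)(C)[C:8]1=[CH:4][CH:2]=[CH:6][CH2:9][S:7](=O)(=O)[CH2:10]1`

C9-S7 and C10-S7 are the two bonds that have to break in `CC(C)(C)[C:8]1=[CH:4][CH:2]=[CH:6][CH2:9][S:7](=O)(=O)[CH2:10]1>>CC(C)(C)[C:8](/[CH:4]=[CH:2]\[CH:6]=[CH2:9])=[CH2:10].O=[S:7]=O`. As drawn, from left to right, this step is a cheletropic loss of sulfur dioxide from a 2,7-dihydrothiepine 1,1-dioxide to a hexa-1,3,5-triene whose middle double bond is cis along the chain. The starting material is a seven-membered ring of six carbons and one sulfur. S7 carries two oxygens, each doubly bonded, and sits between two methylene carbons, C9 and C10. C10 is attached to C8, which bears a tert-butyl group and is doubly bonded to C4. C4 is singly bonded to C2, C2 is doubly bonded to C6, and C6 is singly bonded to C9; C4, C2 and C6 each bear one hydrogen. With S7 gone, C8-C10 rises to a double bond and C9-C6 rises to a double bond. C2-C4 rises to a double bond, C4-C8 drops to a single bond and C6-C2 drops to a single bond. C9 and C10 are now methylene ends of an open chain, each with two hydrogens, and S7 departs with its two oxygens. Both barriers are electronic energies in the gas phase, counted from the reactant at its lowest located minimum, on geometries from B3LYP-D3(BJ)/def2-SVP. The barrier of this step: 19.4 kcal/mol at B3LYP/def2-SVP; 20.2 kcal/mol at B3LYP-D3(BJ)/def2-SVP; the move, +0.8 kcal/mol. The 109 steps of its class computed alike show +1.6 kcal/mol in the median for that change, eight of ten between +0.8 kcal/mol and +1.8 kcal/mol: this step lies at the lower edge of that span. The barrier at B3LYP-D3(BJ)/def2-SVP of a next step computed alike is estimated by its barrier at B3LYP/def2-SVP with the class's median added, give or take 0.8 kcal/mol: the sum lay that near in eight of ten or more of the steps counted. This step's own barriers, 19.4 kcal/mol at B3LYP/def2-SVP and 20.2 kcal/mol at B3LYP-D3(BJ)/def2-SVP, differ by 0.8 kcal/mol; with the median added the sum reads 21.0 kcal/mol and misses by 0.8 kcal/mol: within the allowance. This step belongs to the 109 steps counted. This step's barrier is better taken from ωB97M-V/def2-TZVP, which on the same geometries gives 37.3 kcal/mol.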